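Which bonds have to be made and which broken in `Fc1ccccc1[C:3]#[CH:5].C[S:7][OH:8]>>C[S@:7]([C:3](c1ccccc1F)=[CH2:5])=[O:8]`?

Two bonds have to be made, C5-H8 and C3-S7, and one has to be broken, O8-H8. As drawn, from left to right, this step is a syn addition of a sulfenic acid to an alkyne over five centres, giving the vinyl sulfoxide.

Take the left side, which holds two molecules. The alkyne `[CH:5]#[C:3]c1ccccc1F` is a fluorophenyl ring with an ethynyl group: C3 is the alkyne carbon attached to the ring, and C5 is the terminal carbon, which carries one hydrogen. The fluorine stands on the ring carbon next to the one that bears C3. The other molecule, `C[S:7][OH:8]`, is methanesulfenic acid: S7 is the sulfur that carries the methyl group, and O8 is the oxygen that holds H8.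

The right side is a single molecule, the vinyl sulfoxide `[CH2:5]=[C:3](c1ccccc1F)[S@@:7](C)=[O:8]`. Here C3 bears S7 in addition to its ring, and C5 holds the former H8 in addition to its own hydrogen, which makes C5 a methylene end. C5-C3, a triple bond in the alkyne, is a double bond in the product. O8 carries no hydrogen on this side, and the sulfur-oxygen bond is drawn double where the acid has it single. S7 is a stereocentre in the product, drawn with a defined configuration.

Throughout this class two molecules become one; the two reaction energies told here are taken between the separate, relaxed molecules of the two sides, as the product side's energy less the reactant side's; the level is B3LYP-D3(BJ)/def2-SVP in the gas phase, for geometries and harmonic frequencies too; each species counts as an ideal gas at 1 atm, 298.15 K. The electronic reaction energy of this step, -26.9 kcal/mol, becomes -11.6 kcal/mol in free energy: the correction amounts to +15.3 kcal/mol. +13.3 kcal/mol is the entropy term by itself: two freely moving molecules have become one, which trades translation and rotation for vibration; the rest of the correction, +2.0 kcal/mol, is zero-point energy and thermal enthalpy. Class aside, over 22,021 computed steps in which two molecules become one, none larger than 28 non-hydrogen atoms, the correction has a median of +18.1 kcal/mol, and four in five lie between +16.1 kcal/mol and +19.7 kcal/mol; so a step of no known class is estimated by its electronic reaction energy plus 18.1 kcal/mol, with 2.0 kcal/mol as the margin. That count is mostly of cycloadditions, though, and a whole class of any kind can lie outside its margin, often at about 15 kcal/mol. Set apart as this class, 289 counted steps show a median correction of +15.2 kcal/mol, with +14.0 kcal/mol to +16.5 kcal/mol for four in five; the step told here stands inside that range. On a further step of the class the estimate of the reaction energy in free energy is its electronic reaction energy plus 15.2 kcal/mol, give or take 1.3 kcal/mol, that range's farthest reach from its median; a margin here is on the correction alone, not on the reaction energy's own accuracy. For this step the coarser estimate is -8.8 kcal/mol, the computed value -11.6 kcal/mol: 2.8 kcal/mol away, outside the coarser rule's margin of 2.0 kcal/mol. With the class known, -26.9 kcal/mol plus 15.2 kcal/mol comes to -11.7 kcal/mol, which leaves 0.1 kcal/mol to the computed -11.6 kcal/mol, inside the class's margin of 1.3 kcal/mol; here the class's rule comes nearer.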